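`C[C:3](N[N:5](N)[CH:7]=O)=[O:6]`

Read off the drawing: C3 is the carbonyl carbon of an acetyl group, with O6 as its oxygen, and the neighbouring nitrogen of that acetyl nitrogen, N5, carries an amino group and a formyl group whose carbon is C7: `C[C:3](N[N:5](N)[CH:7]=O)=[O:6]>>C[C:3]1([O:6][CH:7]=O)N[N:5]1N`.

The class of this step gathers steps that start from one molecule, drawn from two public data sets and recomputed at one level, in each of which, as here, a carbon-nitrogen bond forms, a carbon-oxygen bond forms, a carbon-nitrogen bond breaks and a carbon-oxygen double bond becomes a single bond. The sorting looks at the changing bonds and at which of them share an atom, at nothing beyond in the molecule; the members hold up to 9 non-hydrogen atoms.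

The reactant is an open chain with three nitrogens in a row: the unlabelled one on C3 bears a hydrogen, N5 in the middle bears none, and the amino nitrogen ends the chain. C3 and N5 are linked through the unlabelled nitrogen, and the N5-C3 bond forms directly between them. The C7-O6 bond forms, the N5-C7 bond breaks, and C3-O6 drops to a single bond. At the saddle point, C3, O6, C7 and N5 form a ring of four atoms. The product has a new three-membered ring of C3, N5 and the unlabelled nitrogen. C3 now bears the methyl group and O6 of a formate group, and N5 bears the amino group.

In this class one molecule passes through the saddle point; its barriers here are measured from the minimum at the reactant end of the path, at B3LYP-D3(BJ)/def2-SVP, gas phase, on that level's own geometries and harmonic frequencies. The zero-point energy is the vibrational energy left at absolute zero; the saddle point's share less the starting point's is added to the electronic barrier. With zero-point energy the barrier of this step reads 75.0 kcal/mol, in electronic energy 76.5 kcal/mol: they differ by the correction, -1.5 kcal/mol. 104 steps of the class are counted: their median correction is -1.8 kcal/mol, and four of five run from -3.2 kcal/mol to -0.8 kcal/mol; this step's correction lies inside that range. On a further step of the class take 1.8 kcal/mol off the electronic barrier and keep a margin of 1.4 kcal/mol: that held in at least four of five counted steps. Here: 74.7 kcal/mol with the median correction, 75.0 kcal/mol by the calculation: 0.3 kcal/mol apart, inside the margin.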